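Start at the reactant end of the path, where no bond has started to change. I read the drawing ahead of any number, and the whole step is drawn as `C=C/[CH:9]=[N+:2](\C)[CH2-:4].CS[C:1]#[C:5]C>>C=C[C@H:9]1[N:2](C)[CH2:4][C:5](C)=[C:1]1SC`.

As drawn, from left to right, this step is a 1,3-dipolar cycloaddition of an azomethine ylide to an alkyne.

The ylide is `C=C/[CH:9]=[N+:2](\C)[CH2-:4]`. Its nitrogen, N2, carries the formal plus charge and a methyl group, and it is drawn with a double bond to C9 and a single bond to C4. C4 is a methylene carbon with the formal minus charge. C9 has one hydrogen and a vinyl group. The alkyne is `CS[C:1]#[C:5]C`, and its two ends differ: C1 carries the methylthio group and C5 carries a methyl group.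

The drawn product is `C=C[C@H:9]1[N:2](C)[CH2:4][C:5](C)=[C:1]1SC`. Follow the labels and the connections are plain: C9 is now bonded to C1, C4 is now bonded to C5, and the ring runs through C9, N2, C4, C5 and C1. That ring has five atoms. C9-C1 and C4-C5 are the two new bonds. C9-N2 drops to a single bond. C1-C5 is drawn triple on the left and double on the right. Both formal charges are gone, and the vinyl group and the methylthio group stay on their carbons.

For the energies, unless something else is named, an energy here is an electronic energy at B3LYP-D3(BJ)/def2-SVP in the gas phase and a barrier is counted from the complex of the two partners. For the bonds, by bond order is meant the Wiberg bond order in the IAO basis, by charge the IAO charge.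

Where does the transition state lie? The transition state is reached at 21% of the stretch of the path in which the bonds change.

How high is that point? The calculation gives a barrier that comes to 3.7 kcal/mol above the complex of the two partners, in electronic energy at B3LYP-D3(BJ)/def2-SVP in the gas phase. Beside it stands a barrier that comes to 4.6 kcal/mol above the complex of the two partners, in electronic energy at ωB97M-V/def2-TZVP//B3LYP-D3(BJ)/def2-SVP in the gas phase.

Over the two forming bonds, how far has the change gone at the transition state? The two forming bonds have made 18% of their change in bond order at the transition state, on average: by that measure (under 40% early, over 60% late) it is early; where it lies on the way, in per cent of the stretch, is another measure.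

Do the two new bonds change together, or one after the other? Along the path C4-C5 changes before C9-C1.

At what point has each of them made half of its change? C4-C5 has made half of its change by 37% of the stretch of the path in which the bonds change, and C9-C1 has made half of its change by 59% of that stretch. The path has a single stage.

Now look at C4 and C5, the pair at the methylene end of the ylide, and at C9 and C1 on the other side. 51% of the way along the stretch of the path in which the bonds change, the electronic energy at B3LYP-D3(BJ)/def2-SVP in the gas phase lies 11.1 kcal/mol below the complex of the two partners; C9-C1 measures 2.41 Å (bond order 0.42), C4-C5 measures 1.77 Å (0.78).

Then go back to the same atoms, with C1-C5 and C9-N2 in mind. 99% of the way along that stretch, the energy lies at -50.4 kcal/mol; C9-C1 measures 1.61 Å (bond order 0.92), C4-C5 measures 1.53 Å (0.97).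

At 99% of that stretch the path is not yet at its end: the energy there lies 19.6 kcal/mol above the minimum at the product end of the path. For the whole step the calculation finds a reaction energy of -70.0 kcal/mol between the minima at the two ends of the path, in electronic energy at B3LYP-D3(BJ)/def2-SVP in the gas phase.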